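The forecaster saw only the structures, the bonds that change, the level and the medium, and it saw no number of the calculation. Partner A is `C=C1O[CH:7]1[OH:6]`, which bears H6, O6, C7 and H7, and partner B is `[NH:3]=[C:4]=O`, which bears N3 and C4. Partner A is a three-membered ring of two carbons and one oxygen, with an exocyclic methylene group on one ring carbon and both a hydroxyl group and H7 on C7. Partner B is a chain of N3, C4 and an oxygen. In the step H6 passes from O6 to N3 and H7 passes from C7 to C4, so the reacting atoms form a ring of six atoms. C4-H7 and N3-H6 form, C7-H7 and O6-H6 break, C7-O6 rises to a double bond and C4-N3 drops to a single bond.

The forecaster pictured the two transfers as coupled: O6 would lose H6, push electron density into C7-O6, loosen C7-H7 and drive H7 onto C4. The forecaster judged C4 to be a willing acceptor of a hydride-like hydrogen. Two bonds would have to break and two would have to form in one compact ring, and the forecaster thought the transfer of H7 would be the harder part. From these demands the forecaster inferred its figure for the barrier. The forecaster argued that the three-membered ring would resist taking on a carbonyl carbon, and that this would offset part of the energy gained on the side of partner B. It concluded that the transition state would be central. H7 should be roughly shared between C7 and C4 at that point, and C4-H7 should be the longer of the two bonds, since the new bond to the central carbon of the cumulated system would still be extended.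

The calculation locates a saddle point with a single imaginary frequency of 1077i cm-1. Its height comes next. The level is M06-2X/def2-TZVP//B3LYP-D3(BJ)/def2-SVP in the gas phase and the energies are given in electronic energy, unless something else is named; a barrier is counted from the separated molecules. For this step the calculation gives a 44.7 kcal/mol barrier in electronic energy above the separated molecules at M06-2X/def2-TZVP//B3LYP-D3(BJ)/def2-SVP in the gas phase. The blind forecast of 34.0 kcal/mol for the barrier in electronic energy above the separated molecules at M06-2X/def2-TZVP//B3LYP-D3(BJ)/def2-SVP in the gas phase lies 10.7 kcal/mol under the calculated value.

The geometry of the transfer of H7 is the next question. On the side of C4, the optimised structures have C4-H7 at 1.12 Å at the product end of the path and C4-H7 at 1.48 Å at the transition state. The forecast of 1.42 Å for C4-H7 is 0.06 Å shorter than the calculated value and counts as a hit. On the side of C7, the computed path has C7-H7 at 1.10 Å at the reactant end of the path and C7-H7 at 1.25 Å at the transition state. The forecast of 1.30 Å for C7-H7 is 0.05 Å longer than the calculated value and counts as a hit. The other hydrogen, H6, stands between O6 and N3, with O6-H6 at 1.34 Å and N3-H6 at 1.16 Å.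

How far have the four bonds come? By bond order is meant the Wiberg bond order in the IAO basis, by charge the IAO charge, at B3LYP-D3(BJ)/def2-SVP. The bond order of N3-H6 at the transition state, 0.57, is larger than that of C4-H7, 0.31, and the bond order of O6-H6 at the transition state, 0.31, is smaller than that of C7-H7, 0.59. For the transfer of H7, C4-H7 has made 35% of its change in bond order at the transition state, and C7-H7 has made 36% of its change in bond order. For the transfer of H6, N3-H6 has made 64% of its change in bond order, and O6-H6 has made 65% of its change in bond order. On average the four forming and breaking bonds stand at 50% of their change in bond order. As to where the saddle point lies on the path, the blind forecast that the transition state would be central holds: the transition state is central.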